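`CC(C)[N:6]([C:8](C)=[O:5])[Si:7](C)(C)C>>CC(C)/[N:6]=[C:8](\C)[O:5][Si:7](C)(C)C`

`C[C:8](=[O:5])[N:6](C(F)F)[Si:7](C)(C)C>>C/[C:8]([O:5][Si:7](C)(C)C)=[N:6]\C(F)F`

Each of the two reactions drawn here, read from left to right, is a 1,3-shift of a silyl group from nitrogen to oxygen.

The single change between the two structures is the group on N6: the isopropyl member carries an isopropyl group there, the difluoromethyl member a difluoromethyl group. The rest of the drawing is common to both members. Each reactant is an acetamide: C8 bears a methyl group, is double-bonded to O5 and single-bonded to N6. N6 has three neighbours: C8, the silicon atom Si7 of a trimethylsilyl group, and the varied group. O5 is bonded to C8 alone. The same bonds change in both members. The Si7-O5 bond forms and the Si7-N6 bond breaks in the same step, so the trimethylsilyl group ends up at the opposite end of the N6-C8-O5 chain. The C8-O5 bond drops to a single bond, and the N6-C8 bond rises to a double bond. The varied group is attached through its own carbon atom directly to N6, an atom that loses its bond to Si7 and stays bonded to C8. Each product is a silyl imidate: C8 keeps its methyl group, O5 links C8 to Si7, and N6 is double-bonded to C8 and still bears the varied group.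

Every barrier below is an electronic energy in the gas phase; a gap is called only where it is larger than 1.0 kcal/mol; either member's barrier starts from the reactant at its lowest located minimum; each structure is the one optimised at B3LYP-D3(BJ)/def2-SVP, whatever the level of its energy.

The isopropyl member's barrier stands at 13.2 kcal/mol and the difluoromethyl member's at 17.4 kcal/mol at B3LYP/def2-SVP: the two lie 4.2 kcal/mol apart, and the isopropyl member has the lower barrier.

The isopropyl member comes to a barrier of 14.7 kcal/mol at B3LYP-D3(BJ)/def2-SVP, the difluoromethyl member to one of 18.3 kcal/mol: the isopropyl member has the lower barrier, by 3.6 kcal/mol.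

The change from B3LYP/def2-SVP to B3LYP-D3(BJ)/def2-SVP moves the isopropyl member's barrier by +1.5 kcal/mol and the difluoromethyl member's by +0.9 kcal/mol: the gap (the difluoromethyl member's barrier less the isopropyl member's) goes from +4.2 kcal/mol to +3.6 kcal/mol and so moves by 0.6 kcal/mol.

Over 244 counted pairs, made of 171 reactions of this class, a single barrier moves by a median of 1.0 kcal/mol, the gap of a pair by a median of 0.2 kcal/mol, signs left aside; eight of ten gaps stay within 0.5 kcal/mol; counted over the 166 pairs whose gap is called at B3LYP/def2-SVP: the same order at B3LYP-D3(BJ)/def2-SVP in 157, the other order in none, too close to call in 9; this pair is among those counted.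

With a further pair of the class in view, the gap at B3LYP-D3(BJ)/def2-SVP is usually found within 0.5 kcal/mol of the gap at B3LYP/def2-SVP; a barrier by itself moves by 1.0 kcal/mol in the median, at least twice as far as a gap (0.2 kcal/mol); how true either level is lies outside these numbers.

Here the gap moves by 0.6 kcal/mol, which is beyond the allowance of 0.5 kcal/mol; the order of the two holds, with the isopropyl member the lower at B3LYP/def2-SVP as at B3LYP-D3(BJ)/def2-SVP.

How often such an estimate holds was counted on some computed cases of the class; for further cases it may hold less often.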